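`COc1cccc([S@:4](=O)[O:8][C:6](C)(C)[C:2]#[CH:3])c1`

The ring in which the bonds change holds five atoms, S4, O8, C6, C2 and C3, and they carry their labels in the step as drawn: `COc1cccc([S@:4](=O)[O:8][C:6](C)(C)[C:2]#[CH:3])c1>>COc1cccc([S:4](=O)([CH:3]=[C:2]=[C:6](C)C)=[O:8])c1`. As drawn, from left to right, this step is a [2,3] rearrangement of a propargyl sulfinate to an allenyl sulfone. Reading the two structures, C3-S4 forms and C6-O8 breaks. C2-C6 rises to a double bond and O8-S4 rises to a double bond, while C3-C2 goes from a triple to a double bond. The aryl ring with its methoxy group stays on S4 and stands outside the ring of five.

How high does the saddle point of this step stand above the sulfinate? How far does that figure move when the kind of energy is exchanged, and how far when the method is exchanged over the same structures?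

The level is ωB97M-V/def2-TZVP//B3LYP-D3(BJ)/def2-SVP in the gas phase, the energies are given in electronic energy and a barrier is counted from the reactant at its lowest located minimum, unless something else is named. On that footing the step has a barrier that comes to 30.2 kcal/mol in electronic energy above the reactant at its lowest located minimum at ωB97M-V/def2-TZVP//B3LYP-D3(BJ)/def2-SVP in the gas phase. The same saddle point can be quoted with several other numbers.

Zero-point energy is the first term to enter, and the step then shows a barrier that comes to 29.1 kcal/mol in electronic energy with zero-point energy above the reactant at its lowest located minimum at ωB97M-V/def2-TZVP//B3LYP-D3(BJ)/def2-SVP in the gas phase. The barrier, counted from the reactant at its lowest located minimum, falls by 1.1 kcal/mol when electronic energy with zero-point energy takes the place of electronic energy at B3LYP-D3(BJ)/def2-SVP in the gas phase.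

The enthalpy of activation is the enthalpy of the saddle point minus that of the reactant, with the zero-point, thermal and pressure-volume terms included in each. For this step the calculation arrives at a barrier that comes to 28.8 kcal/mol in enthalpy above the reactant at its lowest located minimum at ωB97M-V/def2-TZVP//B3LYP-D3(BJ)/def2-SVP in the gas phase. The barrier, counted from the reactant at its lowest located minimum, falls by 1.4 kcal/mol when enthalpy takes the place of electronic energy at B3LYP-D3(BJ)/def2-SVP in the gas phase.

Free energy comes next, and with harmonic modes the step stands at a barrier that comes to 30.0 kcal/mol in free energy (harmonic, 1 atm) above the reactant at its lowest located minimum at ωB97M-V/def2-TZVP//B3LYP-D3(BJ)/def2-SVP in the gas phase. The other standard state gives a barrier that comes to 30.0 kcal/mol in free energy (harmonic, 1 M) above the reactant at its lowest located minimum at ωB97M-V/def2-TZVP//B3LYP-D3(BJ)/def2-SVP in the gas phase. The barrier, counted from the reactant at its lowest located minimum, moves by 0.2 kcal/mol when free energy (harmonic, 1 atm) takes the place of electronic energy at B3LYP-D3(BJ)/def2-SVP in the gas phase: the two values count as about the same. The barrier, counted from the reactant at its lowest located minimum, moves by 0.2 kcal/mol when free energy (harmonic, 1 M) takes the place of electronic energy at B3LYP-D3(BJ)/def2-SVP in the gas phase: the two values count as about the same.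

The treatment of the low modes is the next choice, and the saddle point then carries a barrier that comes to 29.5 kcal/mol in free energy (low modes after Grimme, 1 atm) above the reactant at its lowest located minimum at ωB97M-V/def2-TZVP//B3LYP-D3(BJ)/def2-SVP in the gas phase. With the other standard state the step has a barrier that comes to 29.5 kcal/mol in free energy (low modes after Grimme, 1 M) above the reactant at its lowest located minimum at ωB97M-V/def2-TZVP//B3LYP-D3(BJ)/def2-SVP in the gas phase. The barrier, counted from the reactant at its lowest located minimum, moves by 0.7 kcal/mol when free energy (low modes after Grimme, 1 atm) takes the place of electronic energy at B3LYP-D3(BJ)/def2-SVP in the gas phase: the two values count as about the same. The barrier, counted from the reactant at its lowest located minimum, moves by 0.7 kcal/mol when free energy (low modes after Grimme, 1 M) takes the place of electronic energy at B3LYP-D3(BJ)/def2-SVP in the gas phase: the two values count as about the same.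

What happens to the barrier when the structures stay and the method changes? One set of structures, the saddle point and the minima on both sides as optimised at B3LYP-D3(BJ)/def2-SVP, gives a barrier in electronic energy above the reactant at its lowest located minimum in the gas phase of 30.0 kcal/mol at B3LYP-D3(BJ)/def2-SVP, 27.2 kcal/mol at B3LYP-D3(BJ)/6-31G(d), 35.4 kcal/mol at M06-2X/6-31G(d), 33.2 kcal/mol at ωB97X-D/6-311+G(d,p) and 30.2 kcal/mol at ωB97M-V/def2-TZVP. Taken one at a time, from B3LYP-D3(BJ)/def2-SVP to B3LYP-D3(BJ)/6-31G(d)//B3LYP-D3(BJ)/def2-SVP the barrier, counted from the reactant at its lowest located minimum, falls by 2.8 kcal/mol; both barriers are in electronic energy in the gas phase. Next, from B3LYP-D3(BJ)/def2-SVP to M06-2X/6-31G(d)//B3LYP-D3(BJ)/def2-SVP the barrier, counted from the reactant at its lowest located minimum, rises by 5.4 kcal/mol; both barriers are in electronic energy in the gas phase. And from B3LYP-D3(BJ)/def2-SVP to ωB97X-D/6-311+G(d,p)//B3LYP-D3(BJ)/def2-SVP the barrier, counted from the reactant at its lowest located minimum, rises by 3.2 kcal/mol; both barriers are in electronic energy in the gas phase.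

Where does the step lead? The path ends with a reaction energy that comes to -13.5 kcal/mol in electronic energy between the minima at the two ends of the path at ωB97M-V/def2-TZVP//B3LYP-D3(BJ)/def2-SVP in the gas phase. The same path shows a reaction energy that comes to -1.9 kcal/mol in electronic energy between the minima at the two ends of the path at B3LYP-D3(BJ)/def2-SVP in the gas phase.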